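Notes to self, starting with the groups at the reacting atoms, read off the drawing: `CC(C)C/[C:8](=[C:5](\C)[N-:6][N+:9]#[C:3]C)[CH3:10]>>CC(C)C[C:8](/[C:5](C)=[N:6]\[N:9]=[CH:3]\C)=[CH2:10]`. On the left, C3 carries a methyl group and is triple-bonded to N9, and N9 is bonded to N6. N6 stands on C5, which carries a methyl group of its own and is double-bonded to C8. C8 carries an isobutyl group and C10, a methyl carbon, and one of the hydrogens on C10 is named H10.

The step drawn here, read from left to right, is a [1,6] shift of hydrogen from a methyl group, cis to the dipole on the far carbon of the vinyl group, to the nitrile carbon of an N-vinyl nitrile imine, giving an azine.

This shift is one of two rival steps of this nitrile imine, and this calculation does not show it to beat the other, ring closure to a 4H-pyrazole.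

The left molecule is the N-vinyl nitrile imine, an open chain with a formal positive charge on N9 and a formal negative charge on N6. The right molecule is the azine, also an open chain, and it has no formal charges. New on the right is H10-C3, and gone is H10-C10: H10 passes from C10 to C3. C3 now bears the former H10 beside its methyl group, and C10 is a methylene end. C10-C8 rises to a double bond. C8-C5 drops to a single bond. C5-N6 rises to a double bond. N9-C3 is drawn triple on the left and double on the right.

By reaction energy is meant the difference between the reactant and the product, each at its lowest located minimum; electronic energies in the gas phase are used throughout; one set of geometries, optimised at B3LYP-D3(BJ)/def2-SVP, serves both levels.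

The reaction energy of this step is -20.8 kcal/mol at B3LYP-D3(BJ)/def2-SVP, -29.1 kcal/mol at ωB97M-V/def2-TZVP: a shift of -8.3 kcal/mol.

Over 99 counted steps of this class, the shift has its median at -7.2 kcal/mol; -8.6 kcal/mol to -5.9 kcal/mol holds eight of ten; not among those counted, this step lies inside that span.

For a further step in this class, the class's rule gives that step's reaction energy at ωB97M-V/def2-TZVP as the one at B3LYP-D3(BJ)/def2-SVP less 7.2 kcal/mol, with a margin of 1.4 kcal/mol, that span's farthest reach from its median; the margin is on the shift between the two levels alone, not on how accurate either level is.

Applied to this step, the rule turns -20.8 kcal/mol into -28.0 kcal/mol (less 7.2 kcal/mol); the value computed at ωB97M-V/def2-TZVP is -29.1 kcal/mol, a gap of 1.1 kcal/mol, inside the margin; without the median shift the two values lie 8.3 kcal/mol apart.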